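`C=[CH:7][N:8](O)[C:2](C)=[O:9]`

Let us start with the bonds. In this step C7-O9 forms and C7-N8 breaks. That is the whole of the making and breaking. Look at the reactant, `C=[CH:7][N:8](O)[C:2](C)=[O:9]`. The vinyl carbon C7 is bonded to the nitrogen N8, which also carries a hydroxyl group and the acetyl carbon C2, and C2 holds the carbonyl oxygen O9. Now look at the product, `C=[CH:7][O:9]/[C:2](C)=[N:8]/O`. Where is the vinyl group? It is bonded to O9. The vinyl group has moved from the nitrogen to the oxygen, across C2.

What happens to the two bonds at C2? As drawn, C2-N8 rises to a double bond. As drawn, C2-O9 drops to a single bond. Count the atoms that take part: C7, N8, C2 and O9. At the saddle point these reacting atoms form a ring of four atoms.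

The saddle point and the minima on both sides of it were optimised at B3LYP-D3(BJ)/def2-SVP, and every other level named below is a single point on those geometries. You can now put the questions. How high is the barrier for this shift of the vinyl group? What does each of the other levels give for it? And what is the reaction energy at each of them?

A convention comes before any number: energies are given in electronic energy at B3LYP-D3(BJ)/def2-SVP in the gas phase, unless something else is named, and a barrier is counted from the minimum at the reactant end of the path.

Take the barriers level by level: the barrier in electronic energy above the minimum at the reactant end of the path in the gas phase, always with the saddle point and the minima on both sides as optimised at B3LYP-D3(BJ)/def2-SVP, comes to 64.9 kcal/mol at B3LYP-D3(BJ)/def2-SVP, 64.1 kcal/mol at B3LYP/def2-SVP and 63.1 kcal/mol at ωB97M-V/def2-TZVP.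

Next, the reaction energies, in the same order of levels. At the geometry's own level you find a reaction energy in electronic energy between the minima at the two ends of the path at B3LYP-D3(BJ)/def2-SVP in the gas phase that comes to 13.8 kcal/mol. Leaving out the dispersion term yields a reaction energy in electronic energy between the minima at the two ends of the path at B3LYP/def2-SVP//B3LYP-D3(BJ)/def2-SVP in the gas phase that comes to 12.7 kcal/mol. The third level returns a reaction energy in electronic energy between the minima at the two ends of the path at ωB97M-V/def2-TZVP//B3LYP-D3(BJ)/def2-SVP in the gas phase that comes to 11.3 kcal/mol.

Only now do we turn to the shifts in the barrier. What does the dispersion term do? Here at B3LYP-D3(BJ)/def2-SVP, in electronic energy, the D3(BJ) dispersion term moves the barrier, counted from the minimum at the reactant end of the path, by 0.8 kcal/mol, which counts as about the same. And the change of level? For this saddle point, in electronic energy in the gas phase, the change from B3LYP-D3(BJ)/def2-SVP to ωB97M-V/def2-TZVP//B3LYP-D3(BJ)/def2-SVP lowers the barrier, counted from the minimum at the reactant end of the path, by 1.9 kcal/mol.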